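The question is which bonds change in `O=[C:4]1[CH2:9]/[C:6](=C\OC(F)(F)F)[O:1]1>>O=[C:4]=[CH2:9].FC(F)(F)OC=[C:6]=[O:1]` and what barrier the step carries.

The step drawn here, read from left to right, is a [2+2] cycloreversion of a 4-alkylidene beta-lactone to two ketenes.

C9-C6 and C4-O1 are the two bonds to break. C9-C4 rises to a double bond in `[CH2:9]=[C:4]=O`, which is ketene itself, with C9 as its methylene end and C4 as its carbonyl carbon. O1-C6 rises to a double bond in `[O:1]=[C:6]=COC(F)(F)F`, a ketene with C6 as its carbonyl carbon and a trifluoromethoxy group on its other carbon. Both bonds to break lie in the four-membered ring of the reactant `O=[C:4]1[CH2:9]/[C:6](=C\OC(F)(F)F)[O:1]1`, made up of C4, C9, C6 and O1. In that ring, C4 carries the exocyclic carbonyl oxygen, C9 is a methylene carbon with two hydrogens, and C6 bears an exocyclic double bond to a carbon with one hydrogen and the trifluoromethoxy group.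

A solvent model enters by single points alone, on the geometries optimised in the gas phase; the barriers told here are electronic energies, all at B3LYP-D3(BJ)/def2-SVP; as its zero a barrier has the reactant at its lowest located minimum. This step's barrier is 44.1 kcal/mol in the gas phase and 38.7 kcal/mol in a conductor-like polarizable continuum model of acetonitrile: a change of -5.4 kcal/mol. Taking the 55 counted steps of the class together, the same change of medium shifts the barrier by -4.7 kcal/mol in the median, and by -7.1 kcal/mol to -2.9 kcal/mol in eight of ten; this step, itself counted, lies within that span. For a further step that belongs to this class, the class's rule gives that step's barrier in the conductor-like model of acetonitrile as the one in the gas phase less 4.7 kcal/mol, plus or minus 2.4 kcal/mol, the span's greatest distance from the median; such a margin leaves the continuum model's own error aside; at 2.4 kcal/mol the margin is over half of the median's 4.7 kcal/mol: the rule says which way the barrier shifts rather than how far. For the step at hand, 44.1 kcal/mol less 4.7 kcal/mol gives 39.4 kcal/mol; in the conductor-like model of acetonitrile the calculation finds 38.7 kcal/mol; the gap, 0.7 kcal/mol, lies inside the margin; without the 4.7 kcal/mol of the rule the gap is 5.4 kcal/mol.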